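Read from the drawn structures, the diene `[CH2:6]=[CH:8][C:1](=[CH2:7])Br` carries its bromine on C1, an inner carbon of the four-carbon chain, and C1 is joined to the methylene end C7 on one side and to C8 on the other. C8 bears only a hydrogen and is joined to the second methylene end, C6. The partner `CC[CH:3]=[O:4]` is an aldehyde: an ethyl group and a hydrogen sit on the carbonyl carbon C3, and O4 has no other neighbour. With labels, the step is `Br[C:1]([CH:8]=[CH2:6])=[CH2:7].CC[CH:3]=[O:4]>>CC[C@@H:3]1[CH2:6][CH:8]=[C:1](Br)[CH2:7][O:4]1`.

Two bonds form. C6-C3 forms between the methylene end remote from the bromine and the carbonyl carbon, and C7-O4 forms between the methylene end next to the brominated carbon and the oxygen. C8-C1 rises to a double bond, whereas C6-C8, C1-C7 and C3-O4 each drops to a single bond. The product `CC[C@@H:3]1[CH2:6][CH:8]=[C:1](Br)[CH2:7][O:4]1` is a six-membered ring holding one oxygen, with the ethyl group on the new stereocentre C3 and the bromine on the remaining double bond. At the saddle point the reacting atoms form a ring of six atoms, and the arrangement located is the exo one.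

The saddle point and the minima on both sides were optimised at B3LYP-D3(BJ)/def2-SVP; every other level treated below is a single point on those structures. How high is the barrier at the level of the geometries, and how far do the other two levels place it from that value? What does each give for the reaction energy?

On conventions, what follows is electronic energy at B3LYP-D3(BJ)/def2-SVP in the gas phase wherever nothing else is named, with each barrier counted from the separated molecules. For this cycloaddition the optimising level yields a barrier in electronic energy above the separated molecules at B3LYP-D3(BJ)/def2-SVP in the gas phase that comes to 24.3 kcal/mol. Beside it stands a reaction energy of -27.3 kcal/mol in electronic energy between the separate, relaxed molecules of the two sides at B3LYP-D3(BJ)/def2-SVP in the gas phase.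

The next level keeps the same basis set, and it returns a barrier in electronic energy above the separated molecules at B3LYP/def2-SVP//B3LYP-D3(BJ)/def2-SVP in the gas phase that comes to 30.9 kcal/mol. As a shift, set against B3LYP-D3(BJ)/def2-SVP, B3LYP/def2-SVP//B3LYP-D3(BJ)/def2-SVP raises the barrier, counted from the separated molecules, by 6.6 kcal/mol, both in electronic energy in the gas phase. For the two sides of the equation this level affords a reaction energy of -21.9 kcal/mol in electronic energy between the separate, relaxed molecules of the two sides at B3LYP/def2-SVP//B3LYP-D3(BJ)/def2-SVP in the gas phase.

The third level has a barrier in electronic energy above the separated molecules at ωB97X-D/def2-TZVP//B3LYP-D3(BJ)/def2-SVP in the gas phase that comes to 30.1 kcal/mol. Its companion quantity is a reaction energy of -27.1 kcal/mol in electronic energy between the separate, relaxed molecules of the two sides at ωB97X-D/def2-TZVP//B3LYP-D3(BJ)/def2-SVP in the gas phase. For the barrier, set against B3LYP-D3(BJ)/def2-SVP, ωB97X-D/def2-TZVP//B3LYP-D3(BJ)/def2-SVP raises the barrier, counted from the separated molecules, by 5.8 kcal/mol, both in electronic energy in the gas phase.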